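The bonds to be made and broken are read from the labelled atoms of `F[C:8]F.Br[C:4]1=[CH:9]CCCC1>>F[C:8]1(F)[C@@:4]2(Br)CCCC[C@@H:9]12`. As drawn, from left to right, this step is an addition of a singlet carbene to an alkene (cyclopropanation). Two bonds form, C8-C4 and C8-C9, and both end at C8. C4-C9 drops to a single bond. No drawn bond breaks. On the left stand two molecules. The first, `F[C:8]F`, is difluorocarbene: C8 carries two fluorine atoms and has no other bond. The second, `Br[C:4]1=[CH:9]CCCC1`, is bromocyclohexene, a carbocycle with its double bond between C4 and C9. C4 bears the bromine atom, C9 bears one hydrogen atom, and four methylene groups link C9 back to C4. On the right stands a single molecule, `F[C:8]1(F)[C@@H:9]2CCCC[C@@:4]21Br`, a bicyclic compound in which C4, C8 and C9 make up a three-membered ring, fused to the six-membered ring along C4-C9. C8 has four bonds in this product, two to fluorine and one each to C4 and C9. The neighbours of C4 are bromine, C8, C9 and a methylene carbon; those of C9 are hydrogen, C8, C4 and a methylene carbon. The drawing fixes the configuration at both C4 and C9. By reaction energy is meant the difference between the separate, relaxed molecules of the two sides; the comparison is of electronic energies in the gas phase; the geometries come from B3LYP-D3(BJ)/def2-SVP and stay the same at both levels. At B3LYP-D3(BJ)/def2-SVP this step's reaction energy is -50.2 kcal/mol; at ωB97M-V/def2-TZVP it is -44.5 kcal/mol; the shift is +5.7 kcal/mol. In this class, with 134 steps counted, the shift has a median of +5.1 kcal/mol, eight of ten from +3.1 kcal/mol to +5.7 kcal/mol; this step, one of those counted, lies at the upper end of that span. Given a further step of the class, the reaction energy at ωB97M-V/def2-TZVP is estimated as the one at B3LYP-D3(BJ)/def2-SVP plus 5.1 kcal/mol, allowing 2.0 kcal/mol (how far that span reaches from its median); that margin is on the change of level alone. This step by the rule: -50.2 kcal/mol plus 5.1 kcal/mol comes to -45.1 kcal/mol; at ωB97M-V/def2-TZVP the calculation gives -44.5 kcal/mol; the two values lie 0.6 kcal/mol apart, inside the margin.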